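What can be read off the drawing before anything is trusted? The first reaction is `C[CH:8]=[N+:4]=[N-:7].c1coc([C:1]#[CH:6])n1>>C[C@H:8]1[N:4]=[N:7][C:1](c2ncco2)=[CH:6]1`, and the second is `C[CH:8]=[N+:4]=[N-:7].CC(C)C[C:1]#[CH:6]>>CC(C)C[C:1]1=[CH:6][C@@H:8](C)[N:4]=[N:7]1`. Both start from the same diazo compound, `C[CH:8]=[N+:4]=[N-:7]`, which carries a methyl group on C8. The alkyne partners are `[CH:6]#[C:1]c1ncco1` and `[CH:6]#[C:1]CC(C)C`. In each case C8-C6 forms and N7-C1 forms, and a ring of five atoms closes. As drawn, C8-N4 drops to a single bond, and the triple bond C6-C1 ends as a double bond.

Where does the one change sit? C6 carries a hydrogen in both partners. The varied group stands on C1, an atom that gains a bond. In one member it is the oxazol-2-yl ring, attached through its carbon between nitrogen and oxygen. In the other it is the isobutyl group, attached through a methylene carbon.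

What might be expected from these structures alone? The forecaster reasoned that the filled orbital of the diazo compound would meet the empty orbital of the alkyne. It thought the isobutyl group would leave the alkyne essentially unactivated. The forecaster argued that the oxazol-2-yl ring would withdraw electrons and lower that empty orbital by conjugation. The forecaster expected the oxazol-2-yl member to have the lower barrier, and it guessed a size for the gap.

Unless something else is named, barriers are counted from the separated molecules and given in electronic energy, in the gas phase, at ωB97M-V/def2-TZVP//B3LYP-D3(BJ)/def2-SVP. The blind forecast that the oxazol-2-yl member would have the lower barrier holds: the barrier in electronic energy above the separated molecules at ωB97M-V/def2-TZVP//B3LYP-D3(BJ)/def2-SVP in the gas phase for the oxazol-2-yl member, 11.6 kcal/mol, is lower than that for the isobutyl member, 14.8 kcal/mol. On the size of the gap, the blind forecast of 3.0 kcal/mol for the gap by which the oxazol-2-yl member would lie below the other, both barriers taken in electronic energy above the separated molecules at ωB97M-V/def2-TZVP//B3LYP-D3(BJ)/def2-SVP in the gas phase, came out 0.2 kcal/mol too small, which counts as a hit.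

What has the change on C1 done, counted from one member to the other? The barrier in electronic energy above the separated molecules at ωB97M-V/def2-TZVP//B3LYP-D3(BJ)/def2-SVP in the gas phase of the isobutyl member lies 3.2 kcal/mol above that of the oxazol-2-yl member.

A sceptic next wants to see each transition state. The bond orders are of Wiberg's kind, in the IAO basis, at B3LYP-D3(BJ)/def2-SVP. Where on the path do the two saddle points stand? The transition state is early in both members.

The varied group sits on C1. The bond to ask about is N7-C1, then C8-C6. How far has each come in the two members? The two members are about the same in the mean share of their change in bond order that the two forming bonds have made, the share of its change in bond order that C8-C6 has made and the share of its change in bond order that N7-C1 has made, all at the transition state.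

How evenly do the two forming bonds change within a member? At the transition state of the oxazol-2-yl member, C8-C6 is further along than N7-C1. The synchronicity at the transition state of the isobutyl member, 0.83, is larger than that at the transition state of the oxazol-2-yl member, 0.67.

Where does the step end? The reaction energy in electronic energy between the separate, relaxed molecules of the two sides at ωB97M-V/def2-TZVP//B3LYP-D3(BJ)/def2-SVP in the gas phase for the isobutyl member, -59.2 kcal/mol, is higher than that for the oxazol-2-yl member, -61.8 kcal/mol.

One check remains: what do the barriers look like at the level that supplied the geometries? The barrier in electronic energy above the separated molecules at B3LYP-D3(BJ)/def2-SVP in the gas phase for the isobutyl member, 11.7 kcal/mol, is higher than that for the oxazol-2-yl member, 8.3 kcal/mol.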